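Consider first the cyano member, whose boron-bearing partner is `C/[CH:7]=[C:4](\C#N)[O:9][B:5](C)C`. In this molecule O9 carries B5 with its two methyl groups, C7 carries one methyl group and a hydrogen, and C4, the carbon joined to both C7 and O9, carries the cyano group. The second partner, `[CH2:8]=[O:3]`, stays the same throughout the series and offers a double bond between C8 and O3. The whole change for this member is drawn as `C/[CH:7]=[C:4](\C#N)[O:9][B:5](C)C.[CH2:8]=[O:3]>>C[C@H:7]([C:4](C#N)=[O:9])[CH2:8][O:3][B:5](C)C`.

Two bonds form and one breaks: C7-C8 forms, B5-O3 forms and O9-B5 breaks. Across the same event C4-O9 rises to a double bond, while C7-C4 and O3-C8 each drop to a single bond. The reacting atoms C7, C8, O3, B5, O9 and C4 make up a ring of six atoms at the transition state in each of the five members.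

The other four members differ from the first at one position, the group on C4. The difluoromethyl member starts from `C/[CH:7]=[C:4](/[O:9][B:5](C)C)C(F)F`, the methyl member from `C/[CH:7]=[C:4](\C)[O:9][B:5](C)C`, the trifluoromethyl member from `C/[CH:7]=[C:4](/[O:9][B:5](C)C)C(F)(F)F` and the ethyl member from `C/[CH:7]=[C:4](\CC)[O:9][B:5](C)C`. The varied group stands outside the ring, attached directly to a ring atom. Its first atom lies two bonds from C7 and two bonds from O9. In the products C4 is a carbonyl carbon, double-bonded to O9, and the varied group stays on it.

Read by the atom joined to C4, the five fall into three sets. In the methyl and ethyl members that atom is a carbon bearing only hydrogen and carbon. In the difluoromethyl and trifluoromethyl members it is a carbon bearing two or three fluorines. In the cyano member it is a carbon triply bonded to nitrogen.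

From the structures the forecaster reasoned that the group on C4 would set how much electron density C7 has for its attack on C8. The forecaster assumed that the forming carbon-carbon bond would dominate the barrier. The forecaster expected that methyl and ethyl would feed density into the double bond and give the lowest barriers. The forecaster reasoned that the ethyl group would need accommodating beside the groups on boron, so ethyl should stand marginally above methyl. The forecaster expected that both fluorinated groups would withdraw density, and that trifluoromethyl would do so more strongly than difluoromethyl. The cyano group should withdraw density and also delocalize the electrons that C7 needs, and the forecaster expected from it the highest barrier of the five.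

Energies now enter, and a convention comes with them: what follows is electronic energy at ωB97M-V/def2-TZVP on geometries from B3LYP-D3(BJ)/def2-SVP in the gas phase wherever nothing else is named, with each barrier counted from the separated molecules.

The blind forecast that the barriers would rise in the order the methyl member, the ethyl member, the difluoromethyl member, the trifluoromethyl member and the cyano member holds as far as the calculation tells them apart: in rising order of the barrier in electronic energy above the separated molecules at ωB97M-V/def2-TZVP//B3LYP-D3(BJ)/def2-SVP in the gas phase: the difluoromethyl member, 1.2 kcal/mol, and the methyl member, 2.0 kcal/mol, and the ethyl member, 2.1 kcal/mol, about the same; the trifluoromethyl member, 3.2 kcal/mol; the cyano member, 5.3 kcal/mol.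

In the calculation the five members cover a range of 4.1 kcal/mol between the lowest and the highest value of the barrier in electronic energy above the separated molecules at ωB97M-V/def2-TZVP//B3LYP-D3(BJ)/def2-SVP in the gas phase in the series.

The first quantity to set beside these barriers is the energy of the whole reaction. In rising order of the reaction energy in electronic energy between the separate, relaxed molecules of the two sides at ωB97M-V/def2-TZVP//B3LYP-D3(BJ)/def2-SVP in the gas phase: the ethyl member, -36.4 kcal/mol, and the methyl member, -35.5 kcal/mol, about the same; the difluoromethyl member, -32.6 kcal/mol, and the trifluoromethyl member, -31.9 kcal/mol, about the same; the cyano member, -28.5 kcal/mol.

Does the reaction energy go along with the barrier here?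

Among the five members, in every pair that differs in both, the lower barrier in electronic energy above the separated molecules at ωB97M-V/def2-TZVP//B3LYP-D3(BJ)/def2-SVP in the gas phase goes with the lower reaction energy between the separate, relaxed molecules of the two sides; in one further pair the barrier differs though the reaction energy does not.

The next quantity is a distance at the transition state, the one between the two carbons of the new bond. In rising order of the length of C7-C8 at the transition state: the cyano member, 2.36 Å; the trifluoromethyl member, 2.54 Å; the difluoromethyl member, 2.64 Å; the ethyl member, 2.71 Å, and the methyl member, 2.72 Å, about the same.

Does the C7-C8 distance at the transition state go along with the barrier?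

Among the five members, in every pair that differs in both, the lower barrier in electronic energy above the separated molecules at ωB97M-V/def2-TZVP//B3LYP-D3(BJ)/def2-SVP in the gas phase goes with the longer C7-C8 distance at the transition state.

The other forming bond is B5-O3. In rising order of the length of B5-O3 at the transition state: the cyano member, 1.60 Å; the trifluoromethyl member, 1.64 Å, and the difluoromethyl member, 1.66 Å, about the same; the ethyl member, 1.72 Å, and the methyl member, 1.74 Å, about the same.

Does the B5-O3 distance go along with the barrier as well?

Among the five members, in every pair that differs in both, the lower barrier in electronic energy above the separated molecules at ωB97M-V/def2-TZVP//B3LYP-D3(BJ)/def2-SVP in the gas phase goes with the longer B5-O3 distance at the transition state; in one further pair the barrier differs though that distance does not.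

Boron holds two bonds to oxygen within the ring at the saddle point, one forming and one breaking. For the cyano group on C4, B5-O3 at the transition state of the cyano member, 1.60 Å, is longer than O9-B5, 1.52 Å. For the methyl group on C4, B5-O3 at the transition state of the methyl member, 1.74 Å, is longer than O9-B5, 1.46 Å.

Lengths leave open how far each bond has come, and a measure for that is needed: by bond order is meant the Wiberg bond order in the IAO basis, at B3LYP-D3(BJ)/def2-SVP. On this measure, the transition state is early in all five members. Within the cyano member, C7-C8 has made 26% of its change in bond order at the transition state of the cyano member, and B5-O3 has made 52% of its change in bond order. Turning to the two bonds at boron in that structure, at the transition state of the cyano member, O9-B5 is less advanced than B5-O3. The methyl member offers the same two forming bonds for inspection: C7-C8 has made 11% of its change in bond order at the transition state of the methyl member, and B5-O3 has made 39% of its change in bond order.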